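In `CCS[C:6]([N-:3][N+:1]#[C:2]C)=[O:9]>>CCS[c:6]1[n:3][n:1][c:2](C)[o:9]1`, the bond to be made is C2-O9, and the three bonds to be reworked, short of breaking, are N3-C6, C2-N1 and C6-O9. As drawn, from left to right, this step is a ring closure of an N-acyl nitrile imine to a 1,3,4-oxadiazole. The reactant is an open chain, read from C2 along N1 and N3 and C6 to O9, with no ring anywhere in the molecule. C2 carries a methyl group and is triple-bonded to N1, which bears the formal positive charge. N1 is joined to N3, which bears the formal negative charge, and neither nitrogen carries a hydrogen. N3 is joined to C6, the carbonyl carbon. C6 also carries the ethylthio group through its sulfur, and O9 is the carbonyl oxygen, double-bonded to C6. The reactant therefore has two charged neighbours in the middle of the chain, a methyl-bearing carbon at one end and a carbonyl oxygen at the other. C2 and O9 are the two ends of that chain, so the new C2-O9 bond closes a five-membered ring. C2-N1 drops to a double bond, N3-C6 rises to a double bond, and C6-O9 drops to a single bond. The product carries no formal charges: O9 is now a ring oxygen bonded to both C2 and C6, C2 keeps its methyl group, and C6 keeps its ethylthio group. Gas phase, electronic energies, barriers from the reactant at its lowest located minimum; the geometries come from B3LYP-D3(BJ)/def2-SVP. 9.6 kcal/mol at B3LYP-D3(BJ)/def2-SVP, 7.1 kcal/mol at ωB97M-V/def2-TZVP: this step's barrier moves by -2.5 kcal/mol between the two. Eight of ten of the 97 steps of its class computed alike show a move between -2.3 kcal/mol and -1.4 kcal/mol, with a median of -1.6 kcal/mol: this step lies under the lower end of that span. The barrier at B3LYP-D3(BJ)/def2-SVP with the class's median added came within 0.7 kcal/mol of the barrier at ωB97M-V/def2-TZVP in eight of ten or more of these steps: allow for as much on a next step of the class. For this step the sum did not come within the allowance: 8.0 kcal/mol, 0.9 kcal/mol from its barrier at ωB97M-V/def2-TZVP; without the median added the miss is 2.5 kcal/mol; this step is itself among the 97 steps counted.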